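Bonds to account for in `COC(=O)[C:6]([C:5](C)=[CH2:1])=[CH2:8].c1coc([CH:2]=[O:7])n1>>COC(=O)[C:6]1=[C:5](C)[CH2:1][C@@H:2](c2ncco2)[O:7][CH2:8]1`: C1-C2 and C8-O7 form. Nothing is drawn as breaking outright, but C2-O7 drops to a single bond, C1-C5 drops to a single bond, C6-C8 drops to a single bond, and C5-C6 rises to a double bond.

Reading the partners: C1 is the methylene end on C5, and C5 carries the methyl group. C8 is the methylene end on C6, and C6 carries the methyl ester group. C2 is the aldehyde carbon, O7 is its oxygen, and C2 stays attached to the five-membered ring with its oxygen and nitrogen. So the aldehyde carbon ends up bonded to C1, and its oxygen to C8. The product ring has six atoms, running C1, C2, O7, C8, C6, C5, and C2 is drawn as a stereocentre. The step drawn here, read from left to right, is a hetero-Diels-Alder reaction of a diene with a heterodienophile.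

Now the structures behind the numbers. The saddle point and the minima on both sides were optimised at B3LYP-D3(BJ)/def2-SVP, and every other level here is a single point on those structures. At the saddle point the reacting atoms form a ring of six atoms, and the transition state is exo.

Open questions: how high is the barrier at the level of the optimisation? How far does that number differ with another basis set, and with another functional and its own basis set? What is the reaction energy in each case?

Unless something else is named, barriers are counted from the separated molecules and given in electronic energy, in the gas phase, at B3LYP-D3(BJ)/def2-SVP. Starting from the optimised structures themselves, the calculation gives a 13.5 kcal/mol barrier at B3LYP-D3(BJ)/def2-SVP in the gas phase, in electronic energy, above the separated molecules. From the two reactants to the ring, it finds a reaction energy of -32.3 kcal/mol at B3LYP-D3(BJ)/def2-SVP in the gas phase, in electronic energy, between the separate, relaxed molecules of the two sides.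

Now the basis set. With the functional's name unchanged, the single point on the same structures yields a 17.0 kcal/mol barrier at B3LYP-D3(BJ)/def2-TZVP//B3LYP-D3(BJ)/def2-SVP in the gas phase, in electronic energy, above the separated molecules. The step from reactants to ring comes out with a reaction energy of -24.7 kcal/mol at B3LYP-D3(BJ)/def2-TZVP//B3LYP-D3(BJ)/def2-SVP in the gas phase, in electronic energy, between the separate, relaxed molecules of the two sides. With B3LYP-D3(BJ)/def2-SVP as the reference, B3LYP-D3(BJ)/def2-TZVP//B3LYP-D3(BJ)/def2-SVP gives a barrier, counted from the separated molecules, that is 3.5 kcal/mol higher, in electronic energy in the gas phase.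

Next, a different functional with its own basis set. This single point yields a 16.0 kcal/mol barrier at M06-2X/6-31G(d)//B3LYP-D3(BJ)/def2-SVP in the gas phase, in electronic energy, above the separated molecules. For reactants to ring, the computed value is a reaction energy of -38.2 kcal/mol at M06-2X/6-31G(d)//B3LYP-D3(BJ)/def2-SVP in the gas phase, in electronic energy, between the separate, relaxed molecules of the two sides. With B3LYP-D3(BJ)/def2-SVP as the reference, M06-2X/6-31G(d)//B3LYP-D3(BJ)/def2-SVP gives a barrier, counted from the separated molecules, that is 2.5 kcal/mol higher, in electronic energy in the gas phase. Outside that comparison, ωB97M-V/def2-TZVP, which benchmarks usually find more accurate, gives this step a barrier of 19.0 kcal/mol and a reaction energy of -33.2 kcal/mol on the same geometries.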